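The groups on and next to the reacting atoms can be read from the drawn reaction, `C/[N+:4]([CH2-:1])=[CH:8]\C#N.COC[C:9]#[CH:2]>>COC[C:9]1=[CH:2][CH2:1][N:4](C)[C@H:8]1C#N`. As drawn, from left to right, this step is a 1,3-dipolar cycloaddition of an azomethine ylide to an alkyne. The ylide `[CH2-:1]/[N+:4](C)=[CH:8]/C#N` has a reacting core of three atoms: the methylene end C1, the nitrogen N4 and the carbon C8. C1 bears two hydrogens and a formal negative charge; N4 bears a methyl group and a formal positive charge and is double-bonded to C8; C8 bears one hydrogen and the cyano group. The alkyne `[CH:2]#[C:9]COC` is terminal: C2 bears one hydrogen, C9 bears a methoxymethyl group, and a triple bond joins the two. The product `COC[C:9]1=[CH:2][CH2:1][N:4](C)[C@H:8]1C#N` is an uncharged five-membered ring made up of N4, C8, C9, C2 and C1. Two bonds are new on the product side: C8-C9 joins the cyano-bearing carbon to the methoxymethyl-bearing alkyne carbon, and C1-C2 joins the methylene end to the terminal alkyne carbon. No bond is gone. C9-C2, triple in the alkyne, is a ring double bond in the product, and the nitrogen-carbon double bond of the ylide is drawn as a single bond. C8, bonded to hydrogen, the cyano group, N4 and C9, is a stereocentre with a defined configuration as drawn. One set of geometries, optimised at B3LYP-D3(BJ)/def2-SVP, serves both levels; the comparison is of electronic energies in the gas phase; a reaction energy is the difference between the separate, relaxed molecules of the two sides. At M06-2X/def2-TZVP this step's reaction energy is -74.1 kcal/mol; at ωB97M-V/def2-TZVP it is -79.7 kcal/mol; that is a shift of -5.6 kcal/mol. Over 482 counted steps of this class, shifts run from -6.7 kcal/mol to -4.3 kcal/mol in eight cases of ten, with a median of -5.5 kcal/mol; this step, one of those counted, lies inside that span. For a further step of this class, the estimate of the reaction energy at ωB97M-V/def2-TZVP is the value at M06-2X/def2-TZVP less 5.5 kcal/mol, give or take 1.2 kcal/mol, as far as that span reaches from the median; it is the shift's spread that the margin measures: how near either level comes to the true value is another matter. This step by the rule: -74.1 kcal/mol less 5.5 kcal/mol comes to -79.6 kcal/mol; at ωB97M-V/def2-TZVP the calculation gives -79.7 kcal/mol; the difference, 0.1 kcal/mol, is inside the margin.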